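Start with the drawing of the reactant, `O=C1CN2C[C@@H]12`, or with its labels `C1[C@H]2[C:4](=[O:5])[CH2:9][N:6]12`. A ketone carbon, C4, carries the oxygen O5. Next to it on one side sits the methylene carbon C9, which holds H9, and C9 is bonded in turn to the nitrogen N6. On the other side of C4 stands the stereocentre, which is also bonded to N6. That makes a four-membered ring of C4, C9, N6 and the stereocentre. The same nitrogen and the same stereocentre share a further methylene carbon, so a three-membered ring is joined on along that edge, and N6 has three carbon neighbours and no hydrogen of its own.

Now the product, `[CH+:9]=[C:4]([O-:5])[C@@H]1C[NH:6]1`. The three-membered ring is still there, and its nitrogen now carries H9. The four-membered ring is gone. Reading the changes bond by bond: C9-N6 breaks, C9-H9 breaks, and N6-H9 forms. As drawn, C9 is left with a single hydrogen and a positive charge, O5 bears a negative charge, O5-C4 drops to a single bond and C4-C9 rises to a double bond. At the saddle point the atoms C9, H9 and N6 make a three-membered ring, while the changing carbon-oxygen bond lies outside it.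

Two questions are open for anyone who wants to quote a number for this step. How high is the climb from the bicyclic ketone to the saddle point? And how does that number differ with the level named beside it? The geometries of the saddle point and of the minima on both sides come from one level, and every other level is an energy evaluation on those same structures. For the conventions, the level is B3LYP-D3(BJ)/def2-SVP in the gas phase and the energies are given in electronic energy, unless something else is named; a barrier is counted from the minimum at the reactant end of the path.

As for the height of the climb, on the geometries optimised at B3LYP-D3(BJ)/def2-SVP, the saddle point's and those of the minima on both sides, the barrier in electronic energy above the minimum at the reactant end of the path in the gas phase comes to 74.4 kcal/mol at B3LYP-D3(BJ)/def2-SVP, 74.7 kcal/mol at B3LYP/def2-SVP, 79.8 kcal/mol at M06-2X/def2-TZVP and 77.7 kcal/mol at ωB97M-V/def2-TZVP.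

The energy of the open product against the bicyclic ketone is the next thing to ask. At the geometry's own level the calculation finds a reaction energy in electronic energy between the minima at the two ends of the path at B3LYP-D3(BJ)/def2-SVP in the gas phase that comes to 66.0 kcal/mol. Leaving the dispersion term away, one has a reaction energy in electronic energy between the minima at the two ends of the path at B3LYP/def2-SVP//B3LYP-D3(BJ)/def2-SVP in the gas phase that comes to 65.8 kcal/mol. The third level in the series yields a reaction energy in electronic energy between the minima at the two ends of the path at M06-2X/def2-TZVP//B3LYP-D3(BJ)/def2-SVP in the gas phase that comes to 69.4 kcal/mol. The fourth gives a reaction energy in electronic energy between the minima at the two ends of the path at ωB97M-V/def2-TZVP//B3LYP-D3(BJ)/def2-SVP in the gas phase that comes to 67.1 kcal/mol.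

That leaves the shifts of the barrier against the geometry's own level, in the same order. Going from B3LYP-D3(BJ)/def2-SVP to B3LYP/def2-SVP//B3LYP-D3(BJ)/def2-SVP, in electronic energy in the gas phase, moves the barrier, counted from the minimum at the reactant end of the path, by 0.3 kcal/mol, which counts as about the same. Going from B3LYP-D3(BJ)/def2-SVP to M06-2X/def2-TZVP//B3LYP-D3(BJ)/def2-SVP, in electronic energy in the gas phase, raises the barrier, counted from the minimum at the reactant end of the path, by 5.4 kcal/mol. Going from B3LYP-D3(BJ)/def2-SVP to ωB97M-V/def2-TZVP//B3LYP-D3(BJ)/def2-SVP, in electronic energy in the gas phase, raises the barrier, counted from the minimum at the reactant end of the path, by 3.4 kcal/mol.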